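Bonds to make and break in `O=[C:9]=[CH2:6].c1csc([C:8]#[CH:5])c1>>O=[C:9]1[CH2:6][CH:5]=[C:8]1c1cccs1`: C6-C5 and C9-C8 form; C6-C9 and C8-C5 stay in place at reduced order; no bond breaks outright. The step drawn here, read from left to right, is a [2+2] cycloaddition of a ketene with an alkyne to a cyclobutenone.

Now the partners. `O=[C:9]=[CH2:6]` is ketene itself, the parent with no substituent: C9 sits in the middle of a cumulated chain, double-bonded to oxygen on one side and to C6 on the other, and C6 is a methylene end carrying two hydrogens. `c1csc([C:8]#[CH:5])c1` is a terminal alkyne. C5 carries one hydrogen. C8 carries the thiophene ring, joined through the ring carbon next to sulfur. The labels pair the ends: methylene C6 meets hydrogen-bearing C5, and C9, the carbon with the oxygen, meets thienyl-bearing C8.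

On the ketene side, C6-C9 drops to a single bond, and the carbon-oxygen double bond at C9 stays as drawn. On the alkyne side, C8-C5 goes from triple to double. The thiophene ring takes no part in the bond changes as drawn: its sulfur and its ring carbons keep their connections.

The product is `O=[C:9]1[CH2:6][CH:5]=[C:8]1c1cccs1`, and what is new in it is a four-membered ring of C9, C6, C5 and C8. C9 is now a ring ketone carbon, C6 a ring methylene, C5 an alkene carbon with its one hydrogen, and C8 the other alkene carbon, with the thienyl group.

Geometries from B3LYP-D3(BJ)/def2-SVP; on them electronic energies in the gas phase, barriers from the separated molecules. The barrier of this step: 25.6 kcal/mol at B3LYP-D3(BJ)/def2-SVP; 28.4 kcal/mol at B3LYP-D3(BJ)/def2-TZVP; the move, +2.8 kcal/mol. Among the 65 steps of its class computed alike the median move is +2.9 kcal/mol; between +2.1 kcal/mol and +3.7 kcal/mol lie eight of ten: this step lies inside that span. A next step of this class computed alike: its barrier at B3LYP-D3(BJ)/def2-SVP plus the class's median, give or take 0.8 kcal/mol, is what to expect at B3LYP-D3(BJ)/def2-TZVP: it held in eight of ten or more of these steps. For this step too the sum came within the allowance: 28.5 kcal/mol, 0.1 kcal/mol from its barrier at B3LYP-D3(BJ)/def2-TZVP; without the median added the miss is 2.8 kcal/mol; this step is one of the 65 steps counted.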